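Read from the structures, the reaction `C[C@@H:2]1[O:9][C:3](=O)[CH2:7][CH:4]=[C:1]1c1cc(F)cc(F)c1>>C/[CH:2]=[C:1](/c1cc(F)cc(F)c1)[CH:4]=[CH2:7].O=[C:3]=[O:9]` has a methyl group on C2, which is also bonded to the ring oxygen O9, and a difluorophenyl ring on C1, which is double-bonded to C4. C3 is the carbonyl carbon, bonded to O9 on one side and to the methylene carbon C7 on the other, and C7 is joined to C4. The ring of the reactant has six atoms.

As drawn, from left to right, this step is a retro-hetero-Diels-Alder loss of carbon dioxide from a 3,6-dihydro-2-pyranone to a diene.

As drawn, C2-O9 and C7-C3 break, and C4-C1 drops to a single bond. C7-C4 and C1-C2 each rise to a double bond, and O9-C3 rises to a double bond in the departing carbon dioxide. Where this discussion speaks of how far these bonds have changed, by bond order is meant the Wiberg bond order in the IAO basis, by charge the IAO charge.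

The forecaster reasoned that six electrons would cycle around the ring. It concluded that the path would run in one stage, with one transition state and no intermediate. The forecaster reasoned that stretching C2-O9 would build stabilisation at C2 through C1 and the difluorophenyl ring, but was mistaken about that ring, which sits on the middle carbon of the allyl unit: charge or radical character at C2 spreads to C4, not into the aryl group. It expected C7-C3 to gain less until the double bond between C4 and C7 had developed. It concluded that C2-O9 would change before C7-C3. The forecaster reasoned that the ring would have to be substantially opened for the diene to form. It expected a central transition state. The forecaster reasoned from extrusions of carbon dioxide of this kind to a figure for the barrier.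

Throughout what follows, barriers are counted from the minimum at the reactant end of the path; unless something else is named they are given in electronic energy, in the gas phase, at B3LYP-D3(BJ)/def2-SVP. For C2-O9 and C7-C3, at 3% of the stretch of the path in which the bonds change the electronic energy at B3LYP-D3(BJ)/def2-SVP in the gas phase is 14.4 kcal/mol above the minimum at the reactant end of the path, with C7-C3 at 1.53 Å (bond order 0.93), C2-O9 at 1.60 Å (0.83).

How many stages does the path pass through? The blind forecast that the path would run in one stage holds: the path has a single stage.

Where does the transition state lie? The transition state lies at 55% of the stretch of the path in which the bonds change. The blind forecast that the transition state would be central holds: judged by how far the bond changes have come, the transition state is central.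

The climb to that point comes out as a 44.6 kcal/mol barrier in electronic energy above the minimum at the reactant end of the path at B3LYP-D3(BJ)/def2-SVP in the gas phase. Beside it stands a 50.4 kcal/mol barrier in electronic energy above the minimum at the reactant end of the path at ωB97M-V/def2-TZVP//B3LYP-D3(BJ)/def2-SVP in the gas phase. As to the height of the climb, the blind forecast of 37.0 kcal/mol for the barrier in electronic energy above the minimum at the reactant end of the path at B3LYP-D3(BJ)/def2-SVP in the gas phase was 7.6 kcal/mol too low.

Do the two breaking bonds change at once, or one after the other? The blind forecast that C2-O9 would change before C7-C3 along the path holds: along the path C7-C3 lags behind C2-O9. Bond by bond, C2-O9 is half changed at 42% of the stretch of the path in which the bonds change, and C7-C3 is half changed at 60% of that stretch.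

For C7-C3 and C2-O9 once more, at 74% of the stretch of the path in which the bonds change the electronic energy at B3LYP-D3(BJ)/def2-SVP in the gas phase is 37.9 kcal/mol above the minimum at the reactant end of the path, with C7-C3 at 2.05 Å (bond order 0.27), C2-O9 at 2.33 Å (0.08). The point at 74% of that stretch is not the path's end: its energy stands 35.5 kcal/mol above the minimum at the product end of the path. The calculation finds a reaction energy in electronic energy between the minima at the two ends of the path at B3LYP-D3(BJ)/def2-SVP in the gas phase that comes to 2.4 kcal/mol.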